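`COC(=O)[C:9]([C:4](C(F)F)=[CH2:2])=[N+:8]=[N-:7]`

One bond has to be made in this step, C2-N7, and it joins the terminal nitrogen of the diazo group to the methylene end of the alkene: `COC(=O)[C:9]([C:4](C(F)F)=[CH2:2])=[N+:8]=[N-:7]>>COC(=O)[C:9]1=[C:4](C(F)F)[CH2:2][N:7]=[N:8]1`. No bond breaks outright. C2-C4 and N8-C9 each drop to a single bond, and C4-C9 rises to a double bond. As drawn, from left to right, this step is a 1,5-electrocyclisation of a vinyldiazo compound to a 3H-pyrazole.

In the reactant, C9 carries the diazo group and the ester group, while C4 carries the difluoromethyl group and the methylene carbon C2. C4 stands between C2 and C9, and N8 and N7 continue the chain from C9, which gives a row of five atoms: C2, C4, C9, N8, N7. The two atoms at the ends of this row are C2 and N7, and these are the atoms that the new bond joins. N8 carries a formal positive charge and N7 a formal negative one. The drawn product has neither charge. It holds a five-membered ring. The ester group stays on C9 and the difluoromethyl group stays on C4, and C2 ends up as a ring methylene group between C4 and N7. N7 and N8 sit side by side in the ring, with N8 attached to C9.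

Four questions remain open. How high is the barrier between the open chain and the ring? Where on the path does the transition state lie? In how many stages do the bonds change? And how does the energy of the ring compare with that of the open chain?

For the numbers that answer them, energies are given in electronic energy at B3LYP-D3(BJ)/def2-SVP in the gas phase, unless something else is named, and a barrier is counted from the minimum at the reactant end of the path. For the new bond, the bond orders are of Wiberg's kind, in the IAO basis.

The place to look at is the gap between C2 and N7 at the top of the climb. At 48% of the stretch of the path in which the bonds change the electronic energy at B3LYP-D3(BJ)/def2-SVP in the gas phase is 29.0 kcal/mol above the minimum at the reactant end of the path, with C2-N7 at 2.15 Å (bond order 0.46). The transition state lies at 48% of the stretch of the path in which the bonds change. Judged by how far the bond changes have come, the transition state is central. The step has a barrier in electronic energy above the minimum at the reactant end of the path at B3LYP-D3(BJ)/def2-SVP in the gas phase that comes to 29.0 kcal/mol, and beside it stands a barrier in electronic energy above the minimum at the reactant end of the path at ωB97M-V/def2-TZVP//B3LYP-D3(BJ)/def2-SVP in the gas phase that comes to 29.9 kcal/mol.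

The course of the changes comes next. Along the path the bonds change in one stage. The new bond has a marker of its own. C2-N7 is half changed at 53% of the stretch of the path in which the bonds change.

Past the saddle point, C2 and N7 remain the atoms to look at. At 97% of the stretch of the path in which the bonds change the electronic energy at B3LYP-D3(BJ)/def2-SVP in the gas phase is 4.3 kcal/mol above the minimum at the reactant end of the path, with C2-N7 at 1.59 Å (bond order 0.96). The point at 97% of that stretch is not the path's end: its energy stands 6.2 kcal/mol above the minimum at the product end of the path. The step as a whole has a reaction energy in electronic energy between the minima at the two ends of the path at B3LYP-D3(BJ)/def2-SVP in the gas phase that comes to -1.9 kcal/mol.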